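`N#CC[N:2]=[N+:3]=[N-:8].C/[CH:6]=[CH:9]/CO>>C[C@@H:6]1[N:8]=[N:3][N:2](CC#N)[C@H:9]1CO`

`N#CC[N:2]=[N+:3]=[N-:8].C/[CH:9]=[CH:6]/C>>C[C@H:9]1[N:2](CC#N)[N:3]=[N:8][C@@H:6]1C`

The two reactions drawn here belong to one class: read from left to right, each is a 1,3-dipolar cycloaddition of an azide to an alkene.

The hydroxymethyl member and the methyl member share one azide: a chain of three nitrogens, N2, N3 and N8, with a cyanomethyl group on N2, a formal plus charge on N3 and a formal minus charge on N8. Each member also brings an alkene drawn trans, with its double bond between C6 and C9 and a methyl group on C6. The reacting atoms are the same in both. N2-C9 forms, and N8-C6 forms, in the same step. C9-C6 drops to a single bond, and N2-N3 drops to a single bond. No bond in the drawing breaks outright. The one group that is changed stands on C9, an atom that takes on a new bond to N2. In the hydroxymethyl member C9 carries a hydroxymethyl group, a carbon bearing a hydroxyl; in the methyl member C9 carries a methyl group, and the alkene has a methyl group on each end. The cyano group takes no part in the drawn change. Each product is a five-membered ring of N2, N3, N8, C6 and C9, with a double bond between N3 and N8, the cyanomethyl group on N2, the methyl group on C6 and the changed group on C9.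

Which barrier is the lower is said only for gaps over 1.0 kcal/mol; both media are asked on one set of geometries, optimised in the gas phase; for either member a barrier is the height above the separated molecules; every barrier below is an electronic energy at B3LYP-D3(BJ)/def2-SVP.

In the gas phase the calculation gives 10.4 kcal/mol for the hydroxymethyl member and 12.5 kcal/mol for the methyl member, a gap of 2.1 kcal/mol with the hydroxymethyl member as the lower.

In a conductor-like polarizable continuum model of toluene, the hydroxymethyl member has a barrier of 12.1 kcal/mol and the methyl member one of 13.2 kcal/mol; between the two lies a gap of 1.1 kcal/mol, the hydroxymethyl member being the lower.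

The hydroxymethyl member's barrier moves by +1.7 kcal/mol from the gas phase to the conductor-like model of toluene, the methyl member's by +0.7 kcal/mol; the methyl member's barrier less the hydroxymethyl member's makes a gap of +2.1 kcal/mol before the change and of +1.1 kcal/mol after, a move of 1.0 kcal/mol.

Across 490 counted pairs of 505 reactions in this class, the median size of a barrier's move is 0.8 kcal/mol, that of a gap's move 0.3 kcal/mol; 0.6 kcal/mol or less holds for eight of ten gaps; of the 278 pairs whose gap is called in the gas phase, the order is kept in the conductor-like model of toluene by 253, turned round by none and too close to call for 25; the count holds this pair too.

Should a further pair of this class come up, take the gap in the gas phase as the estimate of the gap in the conductor-like model of toluene, usually to within 0.6 kcal/mol; the barriers themselves move at least twice as far: 0.8 kcal/mol in the median against 0.3 kcal/mol; these numbers leave aside how near the continuum model comes to the truth.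

Worked on this pair: a move of 1.0 kcal/mol, beyond the 0.6 kcal/mol that eight of ten keep; and the order stands: the lower barrier is the hydroxymethyl member's in the gas phase and in the conductor-like model of toluene.

How often such an estimate holds was counted on some computed cases of the class; for further cases it may hold less often.

Outside that comparison, on the same geometries, the more reliable ωB97M-V/def2-TZVP gives gas-phase barriers of 17.7 kcal/mol for the hydroxymethyl member and 19.0 kcal/mol for the methyl member.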